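Open to the forecaster were the drawn structures, the list of bonds that change, the level and the medium. Hidden from it was every number of the calculation.

The step as drawn is `CC[C@@:6]1(c2ccc(Cl)cc2)[CH2:1][C:9](=O)[O:4]1>>CC[C:6](c1ccc(Cl)cc1)=[CH2:1].O=[C:9]=[O:4]`. The step drawn here, read from left to right, is a loss of carbon dioxide from a beta-lactone ([2+2] cycloreversion to an alkene).

What can be read off the drawing? The lactone ring of the reactant has four atoms. Going round it, the ring oxygen O4 is bonded to the carbonyl carbon C9, C9 to the methylene carbon C1, C1 to C6, and C6 back to O4. C6 also carries an ethyl group and a para-chlorophenyl group. Two bonds break, C1-C9 and C6-O4. C1-C6 rises to a double bond in the alkene, and O4-C9 rises to a double bond in carbon dioxide.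

What should happen to the two breaking bonds? The forecaster pictured the ring falling apart in one uneven motion. It expected the carbon-oxygen bond to stretch well ahead of the carbon-carbon bond. It reasoned that partial positive charge would collect on C6 and partial negative charge on the departing carboxylate fragment. The forecaster argued that a tertiary, benzylic C6 would stabilise that positive charge. The chlorine was thought to change little in this picture. The methylene carbon C1 should find no comparable help. The forecaster concluded that C6-O4 would be the longer of the two bonds at the transition state and that C1-C9 would lag.

How high should the climb be? The forecaster reasoned that the tertiary, benzylic centre at C6 would ease it. It expected the stability of carbon dioxide as a leaving fragment to help as well. The forecaster inferred a figure for the barrier from these effects.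

Where on the path should the saddle point lie? Both ring bonds were expected to be well elongated there, while the alkene and carbon dioxide would still be unformed. The forecaster concluded that the transition state would sit centrally.

Now to the calculation, beginning with the height. Energies are given in free energy (low modes after Grimme, 1 atm) at ωB97M-V/def2-TZVP//B3LYP-D3(BJ)/def2-SVP in the gas phase, unless something else is named, and a barrier is counted from the minimum at the reactant end of the path. For this step the calculation gives a 32.5 kcal/mol barrier in free energy (low modes after Grimme, 1 atm) above the minimum at the reactant end of the path at ωB97M-V/def2-TZVP//B3LYP-D3(BJ)/def2-SVP in the gas phase. The blind forecast of 30.0 kcal/mol for the barrier in free energy (low modes after Grimme, 1 atm) above the minimum at the reactant end of the path at ωB97M-V/def2-TZVP//B3LYP-D3(BJ)/def2-SVP in the gas phase was 2.5 kcal/mol too low.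

And the step as a whole? It carries a reaction energy in free energy (low modes after Grimme, 1 atm) between the minima at the two ends of the path at ωB97M-V/def2-TZVP//B3LYP-D3(BJ)/def2-SVP in the gas phase that comes to -17.8 kcal/mol.

What do the two breaking bonds look like at the saddle point? The optimised structures have a C1-C9 distance of 1.52 Å at the reactant end of the path and a C1-C9 distance of 1.70 Å at the transition state. The forecast of 1.90 Å for C1-C9 was 0.20 Å too long.

The carbon-oxygen bond of the ring is the next question. Here the computed geometry has a C6-O4 distance of 1.49 Å at the reactant end of the path and a C6-O4 distance of 2.29 Å at the transition state. The forecast of 2.20 Å for C6-O4 was 0.09 Å too short, which counts as a hit.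

How is the charge spread over the ring? By bond order is meant the Wiberg bond order in the IAO basis, by charge the IAO charge, at B3LYP-D3(BJ)/def2-SVP. On the ring oxygen the calculation has a charge of -0.37 e on O4 at the reactant end of the path and a charge of -0.55 e on O4 at the transition state. The carbon at its other side, C6, has a charge of 0.23 e on C6 at the reactant end of the path and a charge of 0.23 e on C6 at the transition state. The methylene carbon has a charge of -0.33 e on C1 at the reactant end of the path and a charge of -0.36 e on C1 at the transition state. The carbonyl carbon has a charge of 0.52 e on C9 at the reactant end of the path and a charge of 0.55 e on C9 at the transition state.

How far has each bond come? The two breaking bonds stand at a C1-C9 bond order of 0.67 and a C6-O4 bond order of 0.13. The remaining two bonds of the ring stand at a C1-C6 bond order of 1.17 and an O4-C9 bond order of 1.49. C1-C9 stands at 29% of its change in bond order. C6-O4 stands at 85% of its change in bond order. On average the two breaking bonds stand at 57% of their change in bond order.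

Which of the two has gone further? At the transition state, C6-O4 is further along than C1-C9. Along the path the bonds change in one stage.

Last comes the place of the saddle point on the path. The blind forecast that the transition state would be central holds: the saddle point is central.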